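A: Start at the reactant end of the path, with the step as drawn: `COC(OC)[C@@:4]1([Se@@:2](C)=[O:5])CC[CH2:1]1>>COC(OC)[C:4]1=[CH:1]CC1.C[Se:2][OH:5]`.

B: What does the left side hold?

A: A four-membered carbon ring. C4 is one ring atom, and it carries two groups: the dimethoxymethyl group and a selenium, Se2. Se2 is bonded to C4, to a methyl group and to the oxygen O5. C1 is a ring neighbour of C4, and H1 is one of the two hydrogens on C1.

B: And the right side?

A: Two molecules. One is the four-membered ring again, with the dimethoxymethyl group on C4 and a double bond between C4 and C1. The other has the methyl group and O5 on Se2, and the former H1 on O5. The remaining two ring carbons and both methoxy groups are drawn alike on both sides.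

B: Name the step.

A: The step drawn here, read from left to right, is a selenoxide syn elimination.

B: Which bonds does the drawing make change?

A: One bond forms and two break: H1-O5 forms, H1-C1 breaks and C4-Se2 breaks. C1-C4 rises to a double bond, and Se2-O5 drops to a single bond. By bond order is meant the Wiberg bond order in the IAO basis. The level is B3LYP-D3(BJ)/def2-SVP in the gas phase, the energies are given in electronic energy and a barrier is counted from the minimum at the reactant end of the path, unless something else is named.

B: Where does the transition state lie?

A: The transition state comes at 50% of the stretch of the path in which the bonds change.

B: How far have H1-O5, H1-C1 and C4-Se2 moved at that place?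

A: For these three bonds, 50% of the way along the stretch of the path in which the bonds change, the electronic energy at B3LYP-D3(BJ)/def2-SVP in the gas phase lies 18.9 kcal/mol above the minimum at the reactant end of the path; H1-O5 measures 1.25 Å (bond order 0.43), H1-C1 measures 1.34 Å (0.46), C4-Se2 measures 2.56 Å (0.38).

B: How high is the barrier?

A: The climb comes out as an 18.9 kcal/mol barrier in electronic energy above the minimum at the reactant end of the path at B3LYP-D3(BJ)/def2-SVP in the gas phase. Beside it stands a 26.3 kcal/mol barrier in electronic energy above the minimum at the reactant end of the path at ωB97M-V/def2-TZVP//B3LYP-D3(BJ)/def2-SVP in the gas phase.

B: Does bond order call that transition state early or late?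

A: At the transition state the three forming and breaking bonds stand, on average, at 51% of their change in bond order; under 40% counts as early and over 60% as late, so it is central; the per cent of the stretch measures something else, the place on the way. The path runs in one stage.

B: What do H1-O5, H1-C1 and C4-Se2 show further on?

A: Take the same three bonds again: 96% of the way along the stretch of the path in which the bonds change, the electronic energy at B3LYP-D3(BJ)/def2-SVP in the gas phase lies 6.7 kcal/mol above the minimum at the reactant end of the path; H1-O5 measures 0.99 Å (bond order 0.79), H1-C1 measures 1.88 Å (0.07), C4-Se2 measures 2.87 Å (0.09). The path goes on beyond the point at 96% of that stretch: the energy there is still 16.0 kcal/mol above the minimum at the product end of the path. The whole step has a reaction energy of -9.3 kcal/mol in electronic energy between the minima at the two ends of the path at B3LYP-D3(BJ)/def2-SVP in the gas phase.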